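For the step `o1c(ccc1-c1ccc(cc1)[N+]([O-])=O)C(NC(Nc1nc(c[c:8]([Cl:7])n1)Cl)=S)=O.c1c[n-:5]cc1>>c1cc(ccc1-c1oc(C(=O)NC(=S)Nc2nc(c[c:8](-[n:5]3cccc3)n2)Cl)cc1)[N+]([O-])=O.[Cl-:7]`, how high is the barrier and how long are C8-N5 and C8-Cl7 at the transition state?

The forecaster could see the structures, the two bonds that change, the level, the medium and the question, and it could see no number of the calculation. The substrate carries a six-membered ring with two ring nitrogens and two chlorines. One of those chlorines, Cl7, sits on C8, and the pyrrolide carries its formal negative charge on N5. C8-N5 forms and C8-Cl7 breaks, and chloride is set free. The step is an attack of an anionic nucleophile on an aromatic carbon that carries a halogen.

The forecaster reasoned that negative charge pushed into the ring on attack would land on both ring nitrogens. It thought the second chlorine would add an inductive pull and judged C8 quite electrophilic. The forecaster thought pyrrolide a soft and weak nitrogen anion that would have to commit its lone pair at fairly short range. It expected addition to be the costly event, since chloride should be the much better leaving group. At the transition state the new C8-N5 bond should be largely formed, while the forecaster expected C8-Cl7 to be only moderately stretched. The forecaster expected the partners to be well bound in the gas phase, with the anion holding onto the acidic thiourea and amide hydrogens or lying over the ring. It reasoned that part of this binding would be given up to reach C8, which it judged remote from those hydrogens. It thought this lost binding and the weakness of the nucleophile would raise the barrier of the addition.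

The energies and geometries come from OrbMol v2 (a neural network potential). Barriers count from the partners' complex, in gas-phase free energy (Grimme's treatment of low modes, 298 K, 1 atm). The calculation shows a 2.7 kcal/mol barrier. The blind guess of 13.0 kcal/mol for the barrier turned out 10.3 kcal/mol too high. The overall balance of the step is a -44.7 kcal/mol reaction energy, from one end of the path to the other, the products staying together as one complex. The barrier is counted from a single conformer and arrangement of the partners, and a lower one may exist.

Now the two bonds and the charge. GFN2-xTB supplied both the charges and the Wiberg bond orders. The pyrrolide has given up electron density at the saddle point, and the substrate has taken up electron density at the transition state. The forming bond has a C8-N5 bond order of 0.24 in the transition state and a C8-N5 distance of 2.27 Å in the transition structure. The guess of 1.85 Å for C8-N5 proved 0.42 Å too short. The product has C8-N5 at 1.39 Å at the path's product end. On the leaving side, the reactant has a C8-Cl7 length of 1.72 Å at the path's start. Beside it stand a C8-Cl7 bond order of 0.97 at the saddle and a C8-Cl7 distance of 1.74 Å at the transition state. The guess of 1.90 Å for C8-Cl7 was 0.16 Å too long. The potential was fitted to ωB97M-V in def2-TZVPD. To match DFT on similar steps, the energy of the saddle point was lowered by three tenths of a kcal/mol.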